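Which bonds change in `C[c:7]1[n:9][n:10][cH:2][n:5][n:11]1.C1CC1[CH:1]=[CH2:4]>>C[C@:7]12[N:9]=[N:10][C@H:2]([N:5]=[N:11]1)[C@H:1](C1CC1)[CH2:4]2`, and what barrier does this step have?

The bonds to be made are C7-C4 and C2-C1, both between carbons. As drawn, from left to right, this step is a Diels-Alder reaction of an azine with an alkene. The azine is `C[c:7]1[n:9][n:10][cH:2][n:5][n:11]1`, a six-membered ring of two carbons and four nitrogens. Its ring atoms run C7, N9, N10, C2, N5, N11 and back to C7. C7 carries a methyl group, C2 carries a hydrogen, and these two carbons stand opposite each other across the ring. The alkene is `[CH2:4]=[CH:1]C1CC1`. Its double bond is C4-C1, with a methylene end at C4, while C1 carries a hydrogen and a cyclopropyl group. The methyl-bearing carbon C7 is joined to the methylene end C4, and the hydrogen-bearing carbon C2 is joined to C1, which holds the cyclopropyl group. In the azine ring, C7-N9, C7-N11, N10-C2 and N5-C2 each drop to a single bond, and N9-N10 and N11-N5 each rise to a double bond. C4-C1 drops to a single bond. Every change beyond the two new bonds is one of bond order, and no bond is broken outright. The product is `C[C@:7]12[CH2:4][C@@H:1](C3CC3)[C@H:2]([N:10]=[N:9]1)[N:5]=[N:11]2`, a bicyclic cage with C7 and C2 as its bridgeheads, linked by three bridges of two atoms each: N9-N10, N11-N5 and C4-C1. C7 now bears the methyl group, two nitrogens and C4; C2 bears its hydrogen, two nitrogens and C1. The three-membered ring remains on C1 as drawn.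

On geometries from B3LYP-D3(BJ)/def2-SVP throughout: electronic energies in the gas phase, with barriers from the separated molecules. 9.1 kcal/mol at B3LYP-D3(BJ)/def2-SVP, 12.9 kcal/mol at ωB97M-V/def2-TZVP: this step's barrier moves by +3.8 kcal/mol between the two. Eight of ten of the 221 steps of its class computed alike show a move between +3.2 kcal/mol and +6.0 kcal/mol, with a median of +4.2 kcal/mol: this step lies inside that span. A next step of this class computed alike: its barrier at B3LYP-D3(BJ)/def2-SVP plus the class's median, give or take 1.8 kcal/mol, is what to expect at ωB97M-V/def2-TZVP: it held in eight of ten or more of these steps. For this step the sum is 13.3 kcal/mol and the barrier at ωB97M-V/def2-TZVP 12.9 kcal/mol: 0.4 kcal/mol apart, within the allowance.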